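For the step `C1CCC([NH2+:4][BH3-:7])C1.O=[C:3]=[O:5]>>C1CCC([NH:4][BH2:7])C1.O=[CH:3][OH:5]`, how high is the barrier, and what does the transition state look like?

On seeing these structures, the forecaster thought of a pairing: a hydridic hydrogen on boron and a protic hydrogen on nitrogen would face an electrophilic carbon and a basic oxygen. Let us read the drawing before going on with that thought. The step drawn here, read from left to right, is a transfer of two hydrogens from an amine borane to carbon dioxide. Partner A is `[BH3-:7][NH2+:4]C1CCCC1`, which bears N4, H4, B7 and H7, and partner B is `O=[C:3]=[O:5]`, which bears C3 and O5. In partner A, N4 carries H4, B7 carries H7, and N4 is joined to B7 and to a cyclopentyl ring. On the right, the former H7 stands on C3 and the former H4 stands on O5. The new bonds are H4-O5 and H7-C3, while H4-N4 and B7-H7 break.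

The forecaster pictured both hydrogens moving in one cyclic arrangement. It argued that carbon dioxide should be a poor acceptor of hydride because its carbon would have to bend. It reasoned that bringing two molecules together should add a cost in entropy to the free-energy barrier. The forecaster judged that these two costs would fix its estimate of the barrier. For the geometry, it expected the transfer of H7 to run ahead of the transfer of H4. It reasoned that O5 would have to gather negative charge to become basic enough to pull the proton. The forecaster therefore expected the nitrogen-hydrogen bond to have only begun to lengthen at the transition state. It also expected the contact between H4 and O5 to be still long. The forecaster concluded that an average over both transfers would make the transition state central.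

Now let us turn to the calculation, one question at a time. The level is ωB97M-V/def2-TZVP//B3LYP-D3(BJ)/def2-SVP in the gas phase and the energies are given in free energy (harmonic, 1 atm), unless something else is named; a barrier is counted from the separated molecules. The transition state has a single imaginary frequency of 1101i cm-1, and the path has a single stage. The first energy to weigh is a barrier of 15.0 kcal/mol in electronic energy above the separated molecules at B3LYP-D3(BJ)/def2-SVP in the gas phase. Moving to free energy, the barrier in free energy (harmonic, 1 atm) above the separated molecules in the gas phase, always with the saddle point and the minima on both sides as optimised at B3LYP-D3(BJ)/def2-SVP, comes to 23.7 kcal/mol at B3LYP-D3(BJ)/def2-SVP, 30.3 kcal/mol at B3LYP/6-31G(d), 27.7 kcal/mol at M06-2X/6-311+G(d,p), 28.8 kcal/mol at M06-2X/def2-TZVP and 30.5 kcal/mol at ωB97M-V/def2-TZVP. The blind forecast of 33.0 kcal/mol for the barrier in free energy (harmonic, 1 atm) above the separated molecules at ωB97M-V/def2-TZVP//B3LYP-D3(BJ)/def2-SVP in the gas phase lies 2.5 kcal/mol over the calculated value.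

The step as a whole has a reaction energy in free energy (harmonic, 1 atm) between the separate, relaxed molecules of the two sides at ωB97M-V/def2-TZVP//B3LYP-D3(BJ)/def2-SVP in the gas phase that comes to -1.6 kcal/mol. What about a surrounding medium? Going from the gas phase to the SMD (solvation model based on density) continuum model of toluene at B3LYP-D3(BJ)/def2-SVP, in electronic energy, raises the barrier, counted from the separated molecules, by 1.9 kcal/mol. For the other medium, going from the gas phase to the SMD (solvation model based on density) continuum model of acetonitrile at B3LYP-D3(BJ)/def2-SVP, in electronic energy, raises the barrier, counted from the separated molecules, by 5.0 kcal/mol.

Next comes the geometry, beginning on the nitrogen side. The path opens with H4-N4 at 1.02 Å at the reactant end of the path, and the optimised structure then has H4-N4 at 1.24 Å at the transition state. The forecast of 1.10 Å for H4-N4 is 0.14 Å shorter than the calculated value.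

The oxygen side closes the path with H4-O5 at 0.98 Å at the product end of the path, and the saddle point has H4-O5 at 1.25 Å at the transition state. The forecast of 1.55 Å for H4-O5 is 0.30 Å longer than the calculated value.

The other hydrogen travels between B7 and C3. Its path opens with B7-H7 at 1.23 Å at the reactant end of the path, and the saddle point has B7-H7 at 1.53 Å at the transition state. On the carbon side, the saddle point has H7-C3 at 1.24 Å, and the path closes with H7-C3 at 1.12 Å at the product end of the path.

Reshaping both molecules into this arrangement has its price: the electronic distortion energy of partner B at B3LYP-D3(BJ)/def2-SVP in the gas phase, 40.4 kcal/mol, is smaller than that of partner A, 43.4 kcal/mol. Set against that price stands an electronic interaction energy of -68.7 kcal/mol between the two distorted partners at the transition state at B3LYP-D3(BJ)/def2-SVP in the gas phase.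

Now we can look at the electrons. Charges are IAO charges and bond orders are Wiberg bond orders in the IAO basis, at B3LYP-D3(BJ)/def2-SVP. Between the two molecules, partner A has given up 0.38 e of charge at the transition state, and partner B has taken up 0.38 e of charge at the transition state. The boron end shows B7 with a charge of -0.36 e at the reactant end of the path, and then B7 with a charge of -0.09 e at the transition state.

Let us finish with how far each bond has come. The bond order of H4-O5 at the transition state, 0.40, is smaller than that of H7-C3, 0.59, and the bond order of H4-N4 at the transition state, 0.47, is larger than that of B7-H7, 0.33. On the proton's route, H4-O5 has made 49% of its change in bond order at the transition state, and H4-N4 has made 48% of its change in bond order. On the route of H7, H7-C3 has made 66% of its change in bond order, and B7-H7 has made 67% of its change in bond order. The four forming and breaking bonds have made 58% of their change in bond order on average. The blind forecast that the transition state would be central holds: the saddle point is central.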